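`CC(C)[C:2]1=[C:3](C(F)(F)F)[CH2:6][N:1]=[N:5][CH2:4]1>>CC(C)[C:2]([C:3](C(F)(F)F)=[CH2:6])=[CH2:4].[N:1]#[N:5]`

`N#Cc1cccc([C:2]2=[C:3](C(F)(F)F)[CH2:6][N:1]=[N:5][CH2:4]2)c1>>N#Cc1cccc([C:2]([C:3](C(F)(F)F)=[CH2:6])=[CH2:4])c1.[N:1]#[N:5]`

The pair shown is made of two reactions of a single class: from left to right as drawn, a retro-Diels-Alder loss of dinitrogen from a 3,6-dihydropyridazine to a diene each time.

One swap separates the two structures: the isopropyl member has an isopropyl group on C2, and the 3-cyanophenyl member has a 3-cyanophenyl group on that same carbon. On the left-hand side of each reaction stands a single molecule, a six-membered ring of four carbons and two nitrogens. In that ring N1 and N5 are doubly bonded to each other, C2 and C3 are doubly bonded, and the methylene carbons C4 and C6 hold the nitrogens. On the right-hand side of each reaction stand two molecules: an open-chain diene with methylene ends at C4 and C6, and dinitrogen made of N1 and N5. The ring is gone in both members. C6-N1 breaks and C4-N5 breaks. C6-C3 rises to a double bond, C2-C4 rises to a double bond, N5-N1 rises to a triple bond, and C3-C2 drops to a single bond. The changed group sits directly on C2, an atom whose bonds change. On the left-hand side C2 is a ring carbon next to C4, the carbon that gives up N5; on the right-hand side C2 is an inner carbon of the diene, joined to C3 and to the methylene end C4. In the 3-cyanophenyl member the link to C2 runs through a carbon of the benzene ring, and the cyano group stands at the meta position of that ring, away from the atoms whose bonds change.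

The four numbers rest on the structures optimised at B3LYP-D3(BJ)/def2-SVP; either member's reaction energy is a difference between the separate, relaxed molecules of the two sides: right-hand side less left-hand side; only the level changes; the reaction energies stay electronic and in the gas phase; lower means more negative or less positive, and a lower member is named only where the two differ by more than 1.0 kcal/mol.

At B3LYP/def2-SVP, -31.7 kcal/mol is computed as the reaction energy of the isopropyl member, -33.8 kcal/mol as that of the 3-cyanophenyl member, so that the 3-cyanophenyl member lies 2.1 kcal/mol lower.

For the reaction energy at B3LYP-D3(BJ)/def2-SVP the calculation returns -27.9 kcal/mol for the isopropyl member and -29.9 kcal/mol for the 3-cyanophenyl member; the difference comes to 2.0 kcal/mol, and the lower value belongs to the 3-cyanophenyl member.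

The difference, the 3-cyanophenyl member's reaction energy less the isopropyl member's, is what a formal exchange would cost or give: the 3-cyanophenyl member's reaction forwards together with the isopropyl member's backwards.

Putting B3LYP-D3(BJ)/def2-SVP in place of B3LYP/def2-SVP shifts the isopropyl member's reaction energy by +3.8 kcal/mol and the 3-cyanophenyl member's by +3.9 kcal/mol; the difference was -2.1 kcal/mol and becomes -2.0 kcal/mol: a change of 0.1 kcal/mol.

Within the class (315 counted pairs from 253 reactions), the median shift of a reaction energy is 4.3 kcal/mol in size, the median change of a difference 0.4 kcal/mol; eight in ten differences change by 0.9 kcal/mol or less; a lower member is named at B3LYP/def2-SVP in 237 pairs; at B3LYP-D3(BJ)/def2-SVP that member stays lower in 217, gives way in none, and the call is too close in 20; this pair was itself counted.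

If a further pair from the class is to be judged, no correction is applied: the difference at B3LYP/def2-SVP is taken over at B3LYP-D3(BJ)/def2-SVP, and eight times out of ten that misses by 0.9 kcal/mol or less; of the 237 ranked pairs the ranking survives in 217; the 0.4 kcal/mol of a difference compares with 4.3 kcal/mol for a reaction energy on its own: at least double; the 0.9 kcal/mol reflects how the differences scatter, not how accurate either level is.

Held against that rule, this pair's difference changes by 0.1 kcal/mol, within the rule's 0.9 kcal/mol; the 3-cyanophenyl member stays the lower member, at B3LYP/def2-SVP and at B3LYP-D3(BJ)/def2-SVP.

How often such an estimate holds was counted on some computed cases of the class; for further cases it may hold less often.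

The reaction energies are better taken from ωB97M-V/def2-TZVP, which on the same geometries gives -34.4 kcal/mol for the isopropyl member and -36.5 kcal/mol for the 3-cyanophenyl member.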